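Two bonds have to break in `CO[C:6]1=[C:9](C=O)[C@H:2]2CC[C@@H:3]1[C:5]2=[O:1]>>CO[C:6]1=[CH:3]CC[CH:2]=[C:9]1C=O.[C-:5]#[O+:1]`: C2-C5 and C3-C5. The step drawn here, read from left to right, is a cheletropic loss of carbon monoxide from a cyclic ketone to a diene.

Left side first. The ketone `CO[C:6]1=[C:9](C=O)[C@H:2]2CC[C@@H:3]1[C:5]2=[O:1]` is bicyclic, with C2 and C3 as its bridgeheads, each carrying one hydrogen. Three bridges join them: the carbonyl carbon C5 on its own, with O1 double-bonded to it; C9 and C6, drawn with a double bond between them; and two methylene carbons. C6 bears a methoxy group and C9 bears a formyl group.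

The right side has two molecules. The diene `CO[C:6]1=[CH:3]CC[CH:2]=[C:9]1C=O` is a six-membered ring. Its ring atoms are C2, C9, C6, C3 and the two methylene carbons. The other molecule, `[C-:5]#[O+:1]`, is carbon monoxide: just C5 and O1, drawn with a triple bond, a formal negative charge on C5 and a formal positive charge on O1.

No bond forms between atoms that were unbonded on the left. C2-C9 rises to a double bond, C6-C3 rises to a double bond, and C9-C6 drops to a single bond. C5-O1 is drawn double in the ketone and triple in carbon monoxide. C2 and C3 are stereocentres as drawn on the left; on the right each is a doubly bonded ring carbon with one hydrogen.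

All energies are electronic energies in the gas phase; the geometries come from B3LYP-D3(BJ)/def2-SVP and stay the same at both levels; by reaction energy is meant the difference between the separate, relaxed molecules of the two sides. This step's reaction energy is 12.8 kcal/mol at B3LYP-D3(BJ)/def2-SVP and 6.8 kcal/mol at B3LYP-D3(BJ)/def2-TZVP; the shift is -6.0 kcal/mol. Over 454 counted steps of this class, shifts run from -6.9 kcal/mol to -5.6 kcal/mol in eight cases of ten, with a median of -6.3 kcal/mol; this step, one of those counted, lies inside that span. For a further step in this class, the class's rule gives that step's reaction energy at B3LYP-D3(BJ)/def2-TZVP as the one at B3LYP-D3(BJ)/def2-SVP less 6.3 kcal/mol; 0.7 kcal/mol is the margin, as far as that span reaches from the median; the margin tells how well the one level can stand in for the other in this class, not how accurate either is. This step by the rule: 12.8 kcal/mol less 6.3 kcal/mol comes to 6.5 kcal/mol; at B3LYP-D3(BJ)/def2-TZVP the calculation gives 6.8 kcal/mol, 0.3 kcal/mol away, inside the margin.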